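In `C[C:1]1(C)[O:3][CH:9]=[C:2]1c1cccc(C#N)c1>>C[C:1](C)=[C:2](c1cccc(C#N)c1)[CH:9]=[O:3]`, O3-C1 breaks, O3-C9 rises to a double bond, C2-C1 rises to a double bond and C9-C2 drops to a single bond; no pair of atoms that stand apart in the reactant is joined. The reactant is a neutral four-membered ring of three carbons and one oxygen, with one carbon-carbon double bond inside the ring. Going round it, C1 is the saturated ring carbon, joined to O3 and C2, and it bears two methyl groups. O3 links C1 to C9, a ring carbon that carries one hydrogen and stands double-bonded to C2. C2, the other alkene carbon of the ring, bears a phenyl ring, and on that phenyl ring a cyano group stands meta to C2. The product has lost the four-membered ring. New in it is an aldehyde group at C9, with O3 as its carbonyl oxygen and one hydrogen on C9, and an alkene between C1 and C2, in which C1 bears the two methyl groups and C2 bears the aryl group and the aldehyde carbon.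

Of this reaction's class 58 reactions are computed by us and summarised on a card (the numbers of one class's reactions, counted together); each is, as drawn, a four-electron ring opening of a 2H-oxete; these reactions all start from 2H-oxete, 3-methyl-2H-oxete, or a 2,2-dimethyl-2H-oxete with a group at position 3. At ωB97M-V/def2-TZVP//B3LYP-D3(BJ)/def2-SVP in the gas phase, all energies are electronic; a barrier counts from the minimum at the reactant end of the path. With 27.9 kcal/mol as their median, eight of ten of the card's barriers fall between 25.6 kcal/mol and 30.1 kcal/mol. With each member left out in turn, the median of the others misses its barrier by 1.4 kcal/mol on the mean and comes within two kcal/mol for 76% of them. The card's estimate for this reaction, made without it, comes to 28.0 kcal/mol. 27.8 kcal/mol is the barrier from this reaction's own calculation. Held against the range that eight in ten of the card's barriers fill, this barrier lies inside it. Estimate and calculation lie 0.2 kcal/mol apart, the estimate too high; on the mean the card errs by 1.4 kcal/mol, so this miss is the smaller. At the saddle point, the card has O3-C1 between 2.06 Å and 2.12 Å in eight of ten reactions and estimates 2.09 Å; calculated: 2.09 Å.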